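A: Here is the step as drawn: `C1[C@H]2C=C([C@@H](c3nnc(C(N)=O)o3)N1C(N2O[C@H]([C:1](=O)[O-:8])F)=O)C.[CH3:2][Br:3]>>NC(=O)c1nnc([C@@H]2C(C)=C[C@@H]3CN2C(=O)N3O[C@H]([C:1](=O)[O:8][CH3:2])F)o1.[Br-:3]`. On the substrate, O8 carries the formal negative charge of a carboxylate. Its carbon, C1, also bears a doubly bonded oxygen and is joined to a carbon that carries fluorine, one hydrogen and an oxygen bonded to a ring nitrogen. In the bromomethane, C2 bears three hydrogens and Br3.

B: And which bonds change as drawn?

A: O8-C2 forms and C2-Br3 breaks. In the product, C2 is a methyl group on the ester oxygen O8, and Br3 stands alone as bromide.

As drawn, the step is a substitution of halide by a carboxylate.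

B: That leaves several things open. How long are those two bonds at the saddle point? What else describes them there? Which partner gives electrons? How high is the barrier?

A: Take the lengths. The bromomethane has C2-Br3 of length 1.96 Å in the path's first minimum. The saddle point has lengths of 2.02 Å for O8-C2 and 2.36 Å for C2-Br3 at the transition state. The ester has O8-C2 at 1.44 Å at the product end of the path.

B: What can be said on how far those bonds have changed?

A: Here the charges and the Wiberg bond orders are those of GFN2-xTB. The computation shows a bond order of 0.31 for O8-C2 at the transition state, beside a bond order of 0.61 for C2-Br3.

B: And the carboxylate bond to O8, the one between C1 and the oxygen under attack on C2?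

A: That one comes out with a bond order of 1.39 for C1-O8.

B: Now the electrons: which way do they go between the two partners?

A: The substrate has given up charge at the saddle point, and the bromomethane has taken up charge at the saddle point.

B: How high is the step, then?

A: The origin of coordinates and energies is OrbMol v2, a neural network potential.

For the energy, values are gas-phase electronic energy, counted from the complex of both partners, if nothing else is said. The step has a barrier that comes to 12.8 kcal/mol. The path was traced from a single starting conformer. The potential imitates ωB97M-V in def2-TZVPD.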